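Reading the drawing, group by group. The azide `CC[N:8]=[N+:5]=[N-:2]` carries its ethyl group on N8, N5 is the middle nitrogen, and N2 is the bare end of the chain with nothing on it. The alkyne `Brc1ccc([C:3]#[CH:7])cc1` has the bromophenyl ring on C3 and one hydrogen on C7, with the bromine across the ring from the alkyne. The C3-C7 bond is drawn triple. Each reacting end therefore has a different load: N8 and C3 carry groups, while N2 and C7 do not.

The fork is a question of pairing, since either carbon can go to either end of the nitrogen chain. One pairing is `CC[N:8]=[N+:5]=[N-:2].Brc1ccc([C:3]#[CH:7])cc1>>CC[n:8]1[n:5][n:2][cH:7][c:3]1-c1ccc(Br)cc1`. Here N8-C3 forms and N2-C7 forms, and this is the substituted carbon at substituted nitrogen path. In `CCn1nncc1-c1ccc(Br)cc1` the ethyl group and the bromophenyl ring stand on neighbouring ring atoms. The other pairing is `CC[N:8]=[N+:5]=[N-:2].Brc1ccc([C:3]#[CH:7])cc1>>CC[n:8]1[n:5][n:2][c:3](-c2ccc(Br)cc2)[cH:7]1`. Now N8-C7 forms and N2-C3 forms, and this is the substituted carbon at terminal nitrogen path. In `CC[n:8]1[cH:7][c:3](-c2ccc(Br)cc2)[n:2][n:5]1` the ethyl-bearing N8 and the aryl-bearing C3 are kept apart by C7. Both products are five-membered rings, with N5 still between N8 and N2. Two bonds form on each path, and no bond is drawn as breaking.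

The forecaster reasoned that both paths would run through the same sort of transition state and would differ only in which carbon meets which nitrogen. It reasoned that the ring and the ethyl group side by side at a forming bond would cost some repulsion. The forecaster argued that the other pairing would keep the two groups apart and would avoid that cost. It thought that the bare end of the azide would also be the better electronic match for the aryl-bearing carbon. The forecaster judged that this electronic term would be mild and would point the same way. The forecaster expected that the substituted carbon at terminal nitrogen path would have the lower barrier, and it guessed a figure for the gap.

Now the energies. Here the level is ωB97M-V/def2-TZVP//B3LYP-D3(BJ)/def2-SVP in the gas phase, energies are told in electronic energy and a barrier is measured from the separated molecules, save where something else is named. The blind forecast that the substituted carbon at terminal nitrogen path would have the lower barrier does not hold: the barrier in electronic energy above the separated molecules at ωB97M-V/def2-TZVP//B3LYP-D3(BJ)/def2-SVP in the gas phase on the substituted carbon at substituted nitrogen path, 18.2 kcal/mol, is lower than that on the substituted carbon at terminal nitrogen path, 19.8 kcal/mol. The blind forecast of 1.5 kcal/mol for the gap by which the substituted carbon at terminal nitrogen path would lie below the other, both barriers taken in electronic energy above the separated molecules at ωB97M-V/def2-TZVP//B3LYP-D3(BJ)/def2-SVP in the gas phase, came out 3.1 kcal/mol too large.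

For the pair, the substituted carbon at substituted nitrogen path is favoured over the substituted carbon at terminal nitrogen path, of the paths computed. As for the gap, the barrier in electronic energy above the separated molecules at ωB97M-V/def2-TZVP//B3LYP-D3(BJ)/def2-SVP in the gas phase of the substituted carbon at substituted nitrogen path lies 1.6 kcal/mol below that of the substituted carbon at terminal nitrogen path.

What separates the two transition states? On both paths the reacting atoms form a ring of five atoms at the saddle point, and the differences lie in how that ring is put together. For the rest of these notes, bond orders are Wiberg bond orders in the IAO basis and charges are IAO charges, at B3LYP-D3(BJ)/def2-SVP.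

N8-C3 at the transition state of the substituted carbon at substituted nitrogen path, 2.23 Å, is longer than N2-C7, 2.13 Å. Read as progress, N2-C7 and N8-C3 are about equally far along at the transition state of the substituted carbon at substituted nitrogen path. Turning to the other pairing, N8-C7 at the transition state of the substituted carbon at terminal nitrogen path, 2.14 Å, is shorter than N2-C3, 2.28 Å. Here too, read as progress, at the transition state of the substituted carbon at terminal nitrogen path, N8-C7 and N2-C3 are about equally far along. As for where the saddle points sit, the transition state is early in both paths.

Now the charges, nitrogen ends to begin with. The two paths are about the same in the charge on N8 and the charge on N2, all at the transition state. The alkyne carbons are the next place to look, with C3 with a charge of -0.02 e at the transition state of the substituted carbon at substituted nitrogen path beside C7 with a charge of -0.21 e. The other path has C3 with a charge of -0.06 e at the transition state of the substituted carbon at terminal nitrogen path and C7 with a charge of -0.19 e.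

The two ring products differ as well: the reaction energy in electronic energy between the separate, relaxed molecules of the two sides at ωB97M-V/def2-TZVP//B3LYP-D3(BJ)/def2-SVP in the gas phase on the substituted carbon at substituted nitrogen path, -74.3 kcal/mol, is higher than that on the substituted carbon at terminal nitrogen path, -76.3 kcal/mol. A final pair of barriers: the barrier in electronic energy above the separated molecules at B3LYP-D3(BJ)/def2-SVP in the gas phase on the substituted carbon at substituted nitrogen path, 12.6 kcal/mol, is lower than that on the substituted carbon at terminal nitrogen path, 14.4 kcal/mol.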